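The pentafluorophenyl member: `Fc1c(F)c(F)c([C@@H:6]([F:7])[CH2:8][SiH3:4])c(F)c1F>>Fc1c(F)c(F)c([CH:6]=[CH2:8])c(F)c1F.[F:7][SiH3:4]`. The 4-pyridyl member: `c1cc([C@@H:6]([F:7])[CH2:8][SiH3:4])ccn1>>[F:7][SiH3:4].c1cc([CH:6]=[CH2:8])ccn1`. The two reactions drawn here belong to one class: read from left to right, each is a four-centre beta-elimination of a 2-substituted ethylsilane.

Both reactions share one reacting core. A two-carbon chain joins C6 and C8. C8 is a methylene carbon bonded to Si4, the silicon of a silyl group with three hydrogens, and C6 is a stereocentre that carries F7, one hydrogen and a ring. In both reactions Si4-F7 forms, Si4-C8 breaks and C6-F7 breaks. C8-C6 rises to a double bond. The hydrogens on Si4, C6 and C8 all stay where they are drawn.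

The one group that differs is the ring, and it sits directly on C6, an atom that loses its bond to F7. In the pentafluorophenyl member the ring is a benzene ring with a fluorine on each of the five carbons that are not bonded to C6. In the 4-pyridyl member it is a six-membered ring with one nitrogen, placed opposite the carbon bonded to C6, and with a hydrogen on each of the four remaining carbons. No ring bond forms or breaks in either drawing.

Each reaction gives two products. One is fluorosilane, the same in both, with F7 on Si4. The other is an alkene with the ring still on C6: pentafluorostyrene from the pentafluorophenyl member and a vinylpyridine from the 4-pyridyl member.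

Which barrier is the lower is said only for gaps over 1.0 kcal/mol; electronic energy and the gas phase apply to every barrier here; each structure is the one optimised at B3LYP-D3(BJ)/def2-SVP, whatever the level of its energy; both members' barriers are counted from the reactant at its lowest located minimum. At B3LYP/def2-SVP the calculation gives 32.4 kcal/mol for the pentafluorophenyl member and 33.6 kcal/mol for the 4-pyridyl member; the gap is 1.2 kcal/mol, and the lower barrier is the pentafluorophenyl member's. For the pentafluorophenyl member the barrier at B3LYP-D3(BJ)/def2-SVP is 32.8 kcal/mol, for the 4-pyridyl member it is 33.5 kcal/mol; at 0.7 kcal/mol apart the two are too close to call. With the change of level the pentafluorophenyl member's barrier moves by +0.4 kcal/mol and the 4-pyridyl member's by -0.1 kcal/mol; the 4-pyridyl member's barrier less the pentafluorophenyl member's makes a gap of +1.2 kcal/mol before the change and of +0.7 kcal/mol after, a move of 0.5 kcal/mol. Taking the counted pairs of the class together, 174 pairs of 131 reactions, the sizes of the moves have these medians: 0.4 kcal/mol for a barrier, 0.4 kcal/mol for a gap; for eight of ten gaps the move is 0.8 kcal/mol or less; 136 of the pairs have a gap that is called at B3LYP/def2-SVP: at B3LYP-D3(BJ)/def2-SVP the order is kept in 131 of these, turned round in none and too close to call in 5; this pair is one of those counted. If a further pair of this class is in question, what the gap is at B3LYP/def2-SVP serves as the estimate at B3LYP-D3(BJ)/def2-SVP, and eight of ten stay within 0.8 kcal/mol of that; a single barrier moves no further here than a gap: 0.4 kcal/mol in the median against 0.4 kcal/mol; these numbers leave aside how near either level comes to the truth. This pair's own move of the gap, 0.5 kcal/mol, lies within the 0.8 kcal/mol that covers eight cases of ten; the pentafluorophenyl member has the lower barrier at B3LYP/def2-SVP; at B3LYP-D3(BJ)/def2-SVP the two are too close to call.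

How often such an estimate holds was counted on some computed cases of the class; for further cases it may hold less often.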